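At the reactant end of the path, before any bond has started to change, there is one molecule, `CC(C)(C)[C:1]1=[CH:7][CH2:9][C:6](=O)[O:2][CH2:4]1`. What does the step make of it? The step runs `CC(C)(C)[C:1]1=[CH:7][CH2:9][C:6](=O)[O:2][CH2:4]1>>CC(C)(C)[C:1]([CH:7]=[CH2:9])=[CH2:4].O=[C:6]=[O:2]`. As drawn, from left to right, this step is a retro-hetero-Diels-Alder loss of carbon dioxide from a 3,6-dihydro-2-pyranone to a diene.

What does the reactant consist of? It is a six-membered ring of five carbons and one oxygen. Going round the ring, C1 and C7 share its one carbon-carbon double bond. C7 is bonded to the methylene carbon C9, C9 to the carbonyl carbon C6, C6 to the ring oxygen O2, O2 to the methylene carbon C4, and C4 back to C1. C6 also carries an oxygen outside the ring as its carbonyl group, so C6 and O2 belong to a cyclic ester.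

What sits on and next to the reacting atoms? C1 bears a tert-butyl group, the one carbon substituent on the ring. C7 bears one hydrogen, and C9 and C4 bear two each. C9 stands between the alkene carbon C7 and the carbonyl carbon C6. C4 stands between the alkene carbon C1 and the ring oxygen O2, so the tert-butyl group is on the carbon next to C4.

Which bonds are lost? Two, both in the ring: C9-C6 breaks, and C4-O2 breaks. No atoms that were apart become bonded. With the ring cut in two places, it gives two fragments. C6 leaves with O2 and the carbonyl oxygen, while C4, C1, C7 and C9 stay joined as a chain of four carbons.

What becomes of the bonds that remain? In the chain, C9-C7 rises to a double bond and C1-C4 rises to a double bond, while C7-C1 drops to a single bond. In the small fragment, O2-C6 rises to a double bond, and C6 then has two double bonds to oxygen. No hydrogen moves. The chain ends as a diene with a methylene group at each end and the tert-butyl group on the inner carbon C1. All six changes belong to the same step.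

How far have C9-C6 and C4-O2 come at the saddle point?

A bond's progress is the share made of its change in Wiberg bond order from end to end of the path; the energies, electronic, in the gas phase, at B3LYP-D3(BJ)/def2-SVP, count from the minimum at the reactant end of the path. 41.1 kcal/mol is the barrier, +2.3 kcal/mol the reaction energy. The saddle point in numbers: C9-C6 1.77 Å (bond order 0.61) and C4-O2 2.17 Å (bond order 0.29).

53%: so far, on the mean, the two breaking bonds have come at the saddle point; over 409 steps of the class, computed alike, the median is 53%, and the middle eight tenths run from 50% to 56%: this step lies inside that span. These steps split at their median reaction energy, -0.4 kcal/mol: the half with the lower reaction energies has its saddle points at a median of 53%, the other half at 54%: within a point of each other: in this class the two halves do not part; this step is of the half with the higher reaction energies. Three classes computed alike, in the order of their median reaction energies, each with that median and with the median of how far the bonds have come at its saddle points: an addition of a singlet carbene to an alkyne (a cyclopropene forms), 45 steps: -66.8 kcal/mol, 26%; a 4 pi electrocyclic ring closure of a pentadienyl cation, 43 steps: -19.5 kcal/mol, 29%; this step's class, 409 steps: -0.4 kcal/mol, 53%. Of every 100 steps of this step's class 0 have the bond in C9-C6's place further along at the saddle point, 100 the one in C4-O2's place, and in 0 the two are level or no call can be made; in this step C4-O2 is the further along. A next step of this step's class has 3 points to allow for around the class's median: eight of ten or more of its steps keep within that.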